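The question is which bonds change in the step `[CH2:7]=[N+:9]=[N-:2].C[C:6]#[C:1]c1cccc(C(F)(F)F)c1>>C[C:6]1=[C:1](c2cccc(C(F)(F)F)c2)[CH2:7][N:9]=[N:2]1`, and where the barrier of this step stands among the steps of its class.

On the alkyne `C[C:6]#[C:1]c1cccc(C(F)(F)F)c1`, the carbon C6 bears a methyl group and the carbon C1 bears a phenyl ring, which carries a trifluoromethyl group meta to the alkyne. In diazomethane, `[CH2:7]=[N+:9]=[N-:2]`, the carbon C7 bears two hydrogens and is double-bonded to N9, which has the formal positive charge. N9 is in turn double-bonded to the terminal atom N2, which has the formal negative charge.

As drawn, from left to right, this step is a 1,3-dipolar cycloaddition of a diazo compound to an alkyne.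

The two ends of the diazo unit, C7 and N2, each gain a bond to one alkyne carbon, while N9 stands between them and takes no new partner. The methylene carbon C7 bonds to C1, the alkyne carbon with the aryl ring, so C7-C1 is a new bond. The terminal nitrogen N2 bonds to C6, the alkyne carbon with the methyl group, so N2-C6 is a new bond. C7-N9 drops to a single bond, and C1-C6 drops to a double bond.

The product `C[C:6]1=[C:1](c2cccc(C(F)(F)F)c2)[CH2:7][N:9]=[N:2]1` carries no formal charges and holds a new ring of five atoms. In that ring, C7 is a methylene group between C1 and N9, C1 bears the aryl ring, and C6 bears the methyl group and N2.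

Gas phase, electronic energies, barriers from the complex of the two partners; the geometries come from B3LYP-D3(BJ)/def2-SVP. From M06-2X/def2-TZVP to ωB97M-V/def2-TZVP this step's barrier goes from 23.5 kcal/mol to 22.0 kcal/mol: by -1.5 kcal/mol. Computed alike, 54 steps of its class show a median move of -1.5 kcal/mol; between -2.1 kcal/mol and -1.1 kcal/mol fall eight of ten moves: this step lies inside that span. For a next step of this class computed alike, add the class's median to its barrier at M06-2X/def2-TZVP and allow 0.6 kcal/mol either way for the barrier at ωB97M-V/def2-TZVP: it held in eight of ten or more of these steps. Taken as it is, this step's barrier at M06-2X/def2-TZVP misses the one at ωB97M-V/def2-TZVP by 1.5 kcal/mol; once the median is added the distance is 0.0 kcal/mol (the sum: 22.0 kcal/mol): within the allowance. None of the 54 steps counted is this step.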